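The forecaster had the structures to look at. Every number of the calculation was hidden from it. I start where it started, with the reaction as drawn: `N[CH:2]([C:5]#[N:6])[C-:8]=[NH2+:7]>>N[C:2](/[CH:5]=[N:6]\[H])=[C:8]=[NH:7]`.

I read the left side. C2 carries an amino group, H2, the cyano group of C5 and N6, and C8. C8 bears the formal negative charge. N7 bears the formal positive charge and holds H7. I read the right side. The molecule is neutral. The former H2 now sits on C5 and the former H7 sits on N6.

So I count. Two bonds form: C5-H2 and N6-H7. Two bonds break: C2-H2 and N7-H7. C2-C8 rises to a double bond. C5-N6 drops from a triple to a double bond. The reacting atoms form a ring of seven atoms. That is the whole change, and I commit to it.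

Now the forecaster's line of thought. The forecaster reasoned that the shift of H2 from carbon to carbon would be the costly part. It reasoned that a hydrogen bridging two carbons should be poorly bonded to both. The forecaster thought that C2 would be electron-rich and that H2 would leave with some protonic character. It expected C5 to be electron-poor. It expected the triple bond to be softened by the proton arriving on N6. The forecaster judged that these features would lower the cost. It also reasoned that the separated charges would put the starting point high in energy. The forecaster guessed a value for the barrier and a length each for C2-H2 and C5-H2. H2 should sit roughly midway but somewhat closer to C2. The forecaster expected a central transition state.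

Now I go to the calculation, and I take the height of the climb.

Energies are given in electronic energy at ωB97M-V/def2-TZVP//B3LYP-D3(BJ)/def2-SVP in the gas phase, unless something else is named, and a barrier is counted from the minimum at the reactant end of the path. The calculation gives an 80.9 kcal/mol barrier in electronic energy above the minimum at the reactant end of the path at ωB97M-V/def2-TZVP//B3LYP-D3(BJ)/def2-SVP in the gas phase. The blind forecast of 31.0 kcal/mol for the barrier in electronic energy above the minimum at the reactant end of the path at ωB97M-V/def2-TZVP//B3LYP-D3(BJ)/def2-SVP in the gas phase came out 49.9 kcal/mol too low. Then comes a reaction energy in electronic energy between the minima at the two ends of the path at ωB97M-V/def2-TZVP//B3LYP-D3(BJ)/def2-SVP in the gas phase that comes to -6.4 kcal/mol.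

Next I follow H2. I begin with C2-H2 at 1.11 Å at the reactant end of the path and pass to C2-H2 at 1.40 Å at the transition state. The forecast of 1.32 Å for C2-H2 came out 0.08 Å too short, which counts as a hit.

I stay with H2 and turn to its new partner. I take C5-H2 at 1.10 Å at the product end of the path as the target and find C5-H2 at 1.29 Å at the transition state. The forecast of 1.42 Å for C5-H2 came out 0.13 Å too long.

Now H7. The optimised structure has N7-H7 at 1.04 Å at the reactant end of the path and N7-H7 at 1.65 Å at the transition state. Its new bond has N6-H7 at 1.10 Å and N6-H7 at 1.03 Å at the product end of the path.

I want bond orders now. Bond orders are Wiberg bond orders in the IAO basis and charges are IAO charges, at B3LYP-D3(BJ)/def2-SVP. For the two bonds forming I note that the bond order of N6-H7 at the transition state, 0.69, is larger than that of C5-H2, 0.45. For the two bonds breaking I note that the bond order of N7-H7 at the transition state, 0.21, is smaller than that of C2-H2, 0.38. The heavy atoms have C2-C8 with a bond order of 1.17 at the transition state, N7-C8 with a bond order of 1.99 and C5-N6 with a bond order of 2.03.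

What about the sequence? The path has a single stage. Along the path N6-H7 changes before C5-H2. Along the path C2-H2 lags behind N7-H7.

Last, I ask how far each bond has come. C2-H2 stands at 58% of its change in bond order at the transition state, and C5-H2 stands at 49% of its change in bond order. N7-H7 stands at 76% of its change in bond order, and N6-H7 stands at 74% of its change in bond order. On average the four forming and breaking bonds stand at 64% of their change in bond order. The blind forecast that the transition state would be central does not hold: this is a late transition state.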